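Draw the two partners side by side and look at what sits on the reacting atoms. `CCC[C:1]#[N+:3][S-:8]` has a propyl chain on C1. That carbon is triple-bonded to N3, which carries the plus charge as drawn, and S8 stands at the open end with the minus charge and no group on it. `C[C:5]#[C:4]C(F)F` is an internal alkyne: C5 bears a methyl group and C4 bears a difluoromethyl group. The two alkyne groups differ, so the alkyne can go on either way round. Both ways end in a five-membered ring with sulfur and nitrogen side by side.

Path 1 is `CCC[C:1]#[N+:3][S-:8].C[C:5]#[C:4]C(F)F>>CCC[c:1]1[n:3][s:8][c:4](C(F)F)[c:5]1C`. Here C1-C5 forms and S8-C4 forms, giving `CCCc1nsc(C(F)F)c1C`, with the difluoromethyl group on the ring carbon bonded to sulfur and the methyl group beside the propyl-bearing carbon. Path 2 is `CCC[C:1]#[N+:3][S-:8].C[C:5]#[C:4]C(F)F>>CCC[c:1]1[n:3][s:8][c:5](C)[c:4]1C(F)F`. Here C1-C4 forms and S8-C5 forms, giving `CCCc1nsc(C)c1C(F)F`, with the methyl group on the ring carbon bonded to sulfur and the difluoromethyl group beside the propyl-bearing carbon. The same atoms react on both paths, and only the way round of the alkyne differs.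

The forecaster reasoned that the propyl chain on C1 would need room, while the bare sulfur end would offer it. It expected the difluoromethyl group to be the larger of the two alkyne groups. It reasoned that this group would sit best beside sulfur on path 1. Path 2 would force propyl and difluoromethyl past each other in the transition state. The forecaster judged that the difluoromethyl group would pull only mildly on the alkyne. It thought that any electronic preference for path 2 would be weak, and that it would offset the first effect only in part. The forecaster expected that path 1 would have the lower barrier, and that the electronic effect would take away part of the gap.

Energies are given in electronic energy at ωB97M-V/def2-TZVP//B3LYP-D3(BJ)/def2-SVP in the gas phase, unless something else is named, and a barrier is counted from the complex of the two partners. The blind forecast that path 1 would have the lower barrier does not hold: the barrier in electronic energy above the complex of the two partners at ωB97M-V/def2-TZVP//B3LYP-D3(BJ)/def2-SVP in the gas phase on path 2, 16.0 kcal/mol, is lower than that on path 1, 19.2 kcal/mol. Now the size of the gap: the blind forecast of 1.5 kcal/mol for the gap by which path 1 would lie below the other, both barriers taken in electronic energy above the complex of the two partners at ωB97M-V/def2-TZVP//B3LYP-D3(BJ)/def2-SVP in the gas phase, came out 4.7 kcal/mol too large. Between the two transition states, the barrier in electronic energy above the complex of the two partners at ωB97M-V/def2-TZVP//B3LYP-D3(BJ)/def2-SVP in the gas phase of path 1 lies 3.2 kcal/mol above that of path 2. On this count, path 2 is favoured over path 1, of the paths computed.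

What sets the two transition states apart? Bonds and charges are the place to look. Bond orders are Wiberg bond orders in the IAO basis and charges are IAO charges, at B3LYP-D3(BJ)/def2-SVP. Start with path 1, where C1-C5 has made 17% of its change in bond order at the transition state of path 1 and S8-C4 has made 18% of its change in bond order. At the transition state of path 1, S8-C4 and C1-C5 are about equally far along. Turning to path 2, C1-C4 has made 18% of its change in bond order at the transition state of path 2 and S8-C5 has made 19% of its change in bond order. For that pair, S8-C5 and C1-C4 are about equally far along at the transition state of path 2. As for the position along the reaction, the transition state is early in both paths.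

The charges at the reacting atoms come next, with the two ends of the dipole to start. The charge on C1 at the transition state of path 2, 0.14 e, is more positive than that at the transition state of path 1, 0.11 e, and the charge on S8 at the transition state of path 1, 0.03 e, is more positive than that at the transition state of path 2, 0.00 e. On path 1 the alkyne carbons carry these charges: C5 with a charge of -0.05 e at the transition state of path 1 and C4 with a charge of -0.10 e. Path 2 has C4 with a charge of -0.17 e at the transition state of path 2 and C5 with a charge of 0.02 e.

Now the two ring products: the reaction energy in electronic energy between the minima at the two ends of the path at ωB97M-V/def2-TZVP//B3LYP-D3(BJ)/def2-SVP in the gas phase on path 2, -78.1 kcal/mol, is lower than that on path 1, -76.3 kcal/mol. A second pair of barriers comes from the geometry calculation. Path 1 has a barrier of 17.7 kcal/mol in electronic energy above the complex of the two partners at B3LYP-D3(BJ)/def2-SVP in the gas phase on path 1. Path 2 has a barrier of 13.5 kcal/mol in electronic energy above the complex of the two partners at B3LYP-D3(BJ)/def2-SVP in the gas phase on path 2.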